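How high is the barrier of this step, and what does its transition state look like, if all you have is the drawing?

Begin with what the forecaster had in front of it. The forecaster could see the structures, the bonds that change, the level, the medium and what was asked. It could see no number of the calculation. Let us look at the same drawing: `CS[C:5](=[S:7])[O:9][C:1](C)(C)[CH2:6]C1CC1>>CS[C:5]([SH:7])=[O:9].C[C:1](C)=[CH:6]C1CC1`. As drawn, from left to right, this step is a Chugaev elimination.

Read it from left to right with me. C5 carries the methylthio group, a double bond to S7 and a single bond to O9. O9 is bonded to C1, which bears two methyl groups and C6. C6 carries the cyclopropyl ring and H6. Now walk round the reacting atoms: S7, C5, O9, C1, C6 and H6 make a ring of six atoms at the transition state. In the drawn change, H6-S7 forms, H6-C6 breaks and C1-O9 breaks. C6-C1 rises to a double bond, O9-C5 rises to a double bond, and C5-S7 drops to a single bond. One product is the alkene `CC(C)=CC1CC1`, and the other is `CSC(=O)S`.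

Next comes what a person might make of that drawing. The forecaster reasoned that positive charge developing at C1 should be stabilised by the two methyl groups. It reasoned that the cyclopropyl ring on C6 should make H6 relatively easy to remove. The forecaster concluded that the cleavage of C1-O9 would run ahead of the transfer of H6. The forecaster reasoned that both features should ease the climb to the transition state. The forecaster pictured C1-O9 as long at that point and H6-C6 as partly broken. The forecaster pictured one coordinate far advanced and the other partway, and it concluded that the transition state would be central.

Now we can open the calculation. For everything that comes next, the setting, unless another is named: electronic energy, ωB97M-V/def2-TZVP//B3LYP-D3(BJ)/def2-SVP, the gas phase, with a barrier measured from the minimum at the reactant end of the path. The step as a whole carries a reaction energy of 6.5 kcal/mol at ωB97M-V/def2-TZVP//B3LYP-D3(BJ)/def2-SVP in the gas phase, in electronic energy, between the minima at the two ends of the path. For the climb itself, the calculation gives a barrier of 32.6 kcal/mol at ωB97M-V/def2-TZVP//B3LYP-D3(BJ)/def2-SVP in the gas phase, in electronic energy, above the minimum at the reactant end of the path. The blind forecast of 30.0 kcal/mol for the barrier in electronic energy above the minimum at the reactant end of the path at ωB97M-V/def2-TZVP//B3LYP-D3(BJ)/def2-SVP in the gas phase was 2.6 kcal/mol too low.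

Let us take the geometry one bond at a time. The path opens with H6-C6 measuring 1.10 Å at the reactant end of the path and reaches H6-C6 measuring 1.19 Å at the transition state. The forecast of 1.35 Å for H6-C6 was 0.16 Å too long. On the receiving side stand H6-S7 measuring 1.94 Å and H6-S7 measuring 1.36 Å at the product end of the path. The carbon-oxygen bond comes next, with C1-O9 measuring 1.48 Å at the reactant end of the path and C1-O9 measuring 2.25 Å at the transition state. The forecast of 2.10 Å for C1-O9 was 0.15 Å too short, which counts as a hit.

The structure at the top of the climb has a single imaginary frequency of 232i cm-1. In that motion, C1-O9 makes up 52% of the stretching of the three forming and breaking bonds in the imaginary mode, and H6-S7 makes up 37% of the stretching of the three forming and breaking bonds in the imaginary mode. H6-C6 makes up 11% of the stretching of the three forming and breaking bonds in the imaginary mode.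

Bond orders are a second way to see the same structure. For these, by bond order is meant the Wiberg bond order in the IAO basis, by charge the IAO charge, at B3LYP-D3(BJ)/def2-SVP. The bond order of H6-C6 at the transition state, 0.66, is larger than that of C1-O9, 0.18. At the hydrogen's new partner, the structure has a bond order of 0.24 for H6-S7 at the transition state. In the heavy-atom frame of the ring stand a bond order of 1.24 for C6-C1, a bond order of 1.55 for O9-C5 and a bond order of 1.29 for C5-S7. Charges help here as well, so follow the oxygen that the carbon lets go. O9 with a charge of -0.31 e at the reactant end of the path stands against O9 with a charge of -0.47 e at the transition state.

How far has each bond come? C1-O9 has covered 78% of the way to its product bond order, and H6-C6 has covered 30% of the way to its product bond order. H6-S7 has covered 25% of the way to its product bond order. On average the three forming and breaking bonds stand at 44% of their change in bond order. Along the path C1-O9 changes before H6-C6, and along the path H6-C6 and H6-S7 change together. Along the path the bonds change in one stage. As for where the transition state stands on the path, the blind forecast that the transition state would be central holds: this is a central transition state.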